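The forecaster thought that the two end carbons of the left-hand molecule share a negative charge around the protonated nitrogen. Let us draw what it saw: `[CH2:2]=[NH+:7][CH2-:5].CCC[C:9](C)=[CH2:6]>>CCC[C@:9]1(C)[CH2:5][NH:7][CH2:2][CH2:6]1`. The step drawn here, read from left to right, is a 1,3-dipolar cycloaddition of an azomethine ylide to an alkene. Partner A is `[CH2:2]=[NH+:7][CH2-:5]`, which bears C2, C5 and N7, and partner B is `[CH2:6]=[C:9](C)CCC`, which bears C6 and C9.

We read the board slowly. In partner A, N7 stands between C2 and C5, and C2 is joined to it by a double bond as drawn. In partner B, C6 is a bare methylene end, double-bonded to C9, and C9 carries a methyl group and a propyl group. Two bonds form, C2-C6 and C5-C9, and a ring of five atoms closes, with C9 as a quaternary centre. C2-N7 drops to a single bond, and C6-C9 drops to a single bond.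

The forecaster judged the ylide to be a very high-lying, unstabilized dipole. It reasoned that the alkene is electron-neutral, so the orbital gap should be small and the intrinsic barrier low. The forecaster assumed that the alkyl groups at C9 would push the barrier up somewhat. The forecaster inferred its figure for the barrier from those two effects. The forecaster reasoned that C6 is the more exposed end of the alkene. C9 would be the slower end, since it becomes a quaternary centre. The C2-C6 distance should therefore be the shorter one at the transition state, and the C5-C9 distance should be the longer one. The forecaster argued that two strong new bonds replace a weak pi bond and the charge separation of the ylide. It concluded that the step should release a great deal of energy and that the transition state should be early. Both forming bonds would still be long there.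

Now we go to the calculation, and we start at the saddle point itself. It has a single imaginary frequency of 296i cm-1, and the path has a single stage. We take the methylene end of the alkene to begin with, where the optimised structure has C2-C6 at 2.49 Å at the transition state. The forecast of 2.25 Å for C2-C6 turned out 0.24 Å too short. At the substituted end we read C5-C9 at 2.47 Å. The forecast of 2.45 Å for C5-C9 turned out 0.02 Å too short, which counts as a hit. For a yardstick we look along the path to the finished ring, with C2-C6 at 1.56 Å at the product end of the path and C5-C9 at 1.56 Å.

Next we want a second measure. By bond order is meant the Wiberg bond order in the IAO basis, by charge the IAO charge, at B3LYP-D3(BJ)/def2-SVP. The two forming bonds carry a bond order of 0.26 for C2-C6 at the transition state and a bond order of 0.24 for C5-C9. Around them we find a bond order of 1.35 for C2-N7, a bond order of 1.65 for C6-C9 and a bond order of 1.34 for N7-C5. C2-C6 has made 26% of its change in bond order, and C5-C9 has made 25% of its change in bond order. On average the two forming bonds stand at 25% of their change in bond order. Where on the path does that put the saddle point? The blind forecast that the transition state would be early holds: the transition state is early. What about the timing of the two new bonds? C2-C6 and C5-C9 are about equally far along at the transition state, and along the path C2-C6 and C5-C9 change together. That pairing carries a synchronicity of 0.98 at the transition state. The motion over the saddle point gives one check. Of the stretching of the two forming bonds in the imaginary mode, C2-C6 makes up 49%.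

Now the electrons. We turn to the frontier orbitals and place the HOMO of partner A at -4.3 eV at B3LYP-D3(BJ)/def2-SVP beside the LUMO of partner B at 0.5 eV at B3LYP-D3(BJ)/def2-SVP. The opposite pairing sets the HOMO of partner B at -6.7 eV at B3LYP-D3(BJ)/def2-SVP beside the LUMO of partner A at 0.1 eV at B3LYP-D3(BJ)/def2-SVP. The gap from the HOMO of partner A to the LUMO of partner B at B3LYP-D3(BJ)/def2-SVP, 4.8 eV, is smaller than the gap from the HOMO of partner B to the LUMO of partner A at B3LYP-D3(BJ)/def2-SVP, 6.8 eV. At the saddle point charge has moved between the molecules: partner A has given up 0.11 e of charge at the transition state, and partner B has taken up 0.11 e of charge at the transition state. Along the path we set a charge of -0.38 e on C2 at the reactant end of the path beside a charge of -0.29 e on C2 at the transition state. The other carbon end of the ylide has a charge of -0.39 e on C5 at the reactant end of the path beside a charge of -0.30 e on C5 at the transition state. On the alkene we write down a charge of -0.33 e on C6 at the reactant end of the path beside a charge of -0.33 e on C6 at the transition state. Its substituted carbon has a charge of 0.05 e on C9 at the reactant end of the path beside a charge of 0.00 e on C9 at the transition state.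

We come at last to energies. Unless something else is named, an energy here is an electronic energy at ωB97M-V/def2-TZVP on geometries from B3LYP-D3(BJ)/def2-SVP in the gas phase and a barrier is counted from the separated molecules. The price of distortion is the opening entry: the electronic distortion energy of partner A at B3LYP-D3(BJ)/def2-SVP in the gas phase, 6.0 kcal/mol, and that of partner B, 6.1 kcal/mol, are about the same. Against that stands an electronic interaction energy of -11.3 kcal/mol between the two distorted partners at the transition state at B3LYP-D3(BJ)/def2-SVP in the gas phase. The whole step, from the two molecules to the ring, comes with a -70.5 kcal/mol reaction energy in electronic energy between the separate, relaxed molecules of the two sides at ωB97M-V/def2-TZVP//B3LYP-D3(BJ)/def2-SVP in the gas phase. The climb to the saddle point comes out as a barrier of 3.1 kcal/mol in electronic energy above the separated molecules at ωB97M-V/def2-TZVP//B3LYP-D3(BJ)/def2-SVP in the gas phase. The blind forecast of 11.0 kcal/mol for the barrier in electronic energy above the separated molecules at ωB97M-V/def2-TZVP//B3LYP-D3(BJ)/def2-SVP in the gas phase turned out 7.9 kcal/mol too high.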